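`N#CC[N:7]=[N+:2]=[N-:9].O=C[CH:5]=[CH2:4]`

Where in this step do N7-C5 and N9-C4 have to be made, and what has to give way for them: `N#CC[N:7]=[N+:2]=[N-:9].O=C[CH:5]=[CH2:4]>>N#CC[N:7]1[N:2]=[N:9][CH2:4][C@H:5]1C=O`?

The step drawn here, read from left to right, is a 1,3-dipolar cycloaddition of an azide to an alkene.

What are the two molecules? On the left you have `N#CC[N:7]=[N+:2]=[N-:9]`, built around a methylene carbon that carries a cyano group on one side and the azide chain on the other. Read that chain outward. N7 is the nitrogen joined to the methylene carbon, N2 is the middle nitrogen with a formal positive charge, and N9 is the end nitrogen with a formal negative charge. N7-N2 and N2-N9 are both drawn as double bonds.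

The partner is `[CH2:4]=[CH:5]C=O`, acrolein. Its carbon-carbon double bond is C5-C4. C4 is a bare methylene end, and C5 carries one hydrogen and the aldehyde group.

Which atom meets which? N7-C5 forms, so the nitrogen with the cyanomethyl group is joined to the carbon with the aldehyde group. N9-C4 forms between the end nitrogen and the methylene end.

And what gives way? N7-N2 drops to a single bond, and C5-C4 drops to a single bond. N2-N9 is drawn as a double bond on both sides of the arrow. Is any atom lost? None is: every atom of both molecules stands in the product, and the cyano and aldehyde groups are drawn unchanged.

The product is `N#CC[N:7]1[N:2]=[N:9][CH2:4][C@H:5]1C=O`. What is new in it is a ring through N7, N2, N9, C4 and C5, with the formal charges gone. In that ring N7 carries the cyanomethyl group, and C5 carries the aldehyde group and one hydrogen and is drawn as a stereocentre.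

B3LYP-D3(BJ)/def2-SVP for energies, geometries and harmonic frequencies alike, ideal gases at 298.15 K and 1 atm each; in this class two molecules meet at the saddle point, and barriers count from the separated molecules.

The Gibbs free energy of activation is the electronic barrier plus the changes in zero-point energy and thermal enthalpy, plus the entropy term, which is minus the temperature times the change in entropy.

The barrier goes from 10.4 kcal/mol in electronic energy to 24.1 kcal/mol in free energy: by +13.7 kcal/mol.

By itself the entropy term is +13.1 kcal/mol: two molecules that moved freely are one unit at the saddle point, and that motion is now vibration.

470 reactions counted for the class: a median correction of +13.9 kcal/mol, four in five between +12.9 kcal/mol and +15.1 kcal/mol; here it lies inside that range.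

Adding 13.9 kcal/mol to the electronic barrier of each of these reactions gave the one in free energy to within 1.2 kcal/mol in at least four cases in five: the margin to keep.

Here: 24.3 kcal/mol by the sum, 24.1 kcal/mol by the calculation: 0.2 kcal/mol apart, inside the margin.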